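`FC(F)(F)/[C:5]([CH:1]=[CH2:6])=[CH:3]\CCC/[CH:8]=[CH:7]/C(F)(F)F`

The question asks how high the barrier of one step is at four levels of theory, and what each change of level does to that number.

A trifluoromethyl group stands on C5 and another on C7, while C6 is a methylene end. C3 and C8 each carry a hydrogen, and a chain of three methylene groups links them within the one molecule. The step as drawn is `FC(F)(F)/[C:5]([CH:1]=[CH2:6])=[CH:3]\CCC/[CH:8]=[CH:7]/C(F)(F)F>>FC(F)(F)[C:5]1=[CH:1][CH2:6][C@H:7](C(F)(F)F)[C@H:8]2CCC[C@H:3]12`.

As drawn, from left to right, this step is an intramolecular Diels-Alder reaction.

Two bonds must form, C6-C7 and C3-C8. C1-C5 rises to a double bond. C6-C1 drops to a single bond, C5-C3 drops to a single bond and C7-C8 drops to a single bond. The product holds a six-membered ring fused to a five-membered ring, and each of the two trifluoromethyl groups stands on the six-membered ring.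

The saddle point and the minima on both sides were optimised at B3LYP-D3(BJ)/def2-SVP, and its ring fusion is trans. Every other level is a single point on those geometries. What does each of these levels do to the barrier, and how high does the barrier then stand?

Energies are given in electronic energy at B3LYP-D3(BJ)/def2-SVP in the gas phase, unless something else is named, and a barrier is counted from the reactant at its lowest located minimum.

As for the change of basis set, in electronic energy in the gas phase, the change from B3LYP-D3(BJ)/def2-SVP to B3LYP-D3(BJ)/def2-TZVP//B3LYP-D3(BJ)/def2-SVP raises the barrier, counted from the reactant at its lowest located minimum, by 2.7 kcal/mol. With a change of method on the same basis set, in electronic energy in the gas phase, the change from B3LYP-D3(BJ)/def2-SVP to ωB97X-D/def2-SVP//B3LYP-D3(BJ)/def2-SVP raises the barrier, counted from the reactant at its lowest located minimum, by 3.0 kcal/mol. With a change of both method and basis set, in electronic energy in the gas phase, the change from B3LYP-D3(BJ)/def2-SVP to ωB97X-D/6-311+G(d,p)//B3LYP-D3(BJ)/def2-SVP raises the barrier, counted from the reactant at its lowest located minimum, by 4.7 kcal/mol.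

The barriers themselves come in the same order. At the level of the geometry, the step has a barrier in electronic energy above the reactant at its lowest located minimum at B3LYP-D3(BJ)/def2-SVP in the gas phase that comes to 18.3 kcal/mol. The second level gives a barrier in electronic energy above the reactant at its lowest located minimum at B3LYP-D3(BJ)/def2-TZVP//B3LYP-D3(BJ)/def2-SVP in the gas phase that comes to 20.9 kcal/mol. The third level gives a barrier in electronic energy above the reactant at its lowest located minimum at ωB97X-D/def2-SVP//B3LYP-D3(BJ)/def2-SVP in the gas phase that comes to 21.3 kcal/mol. The fourth level gives a barrier in electronic energy above the reactant at its lowest located minimum at ωB97X-D/6-311+G(d,p)//B3LYP-D3(BJ)/def2-SVP in the gas phase that comes to 23.0 kcal/mol.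

Now the reaction energies, in that order again. From reactant to product, the level of the geometry gives a reaction energy of -39.4 kcal/mol in electronic energy between the separate, relaxed molecules of the two sides at B3LYP-D3(BJ)/def2-SVP in the gas phase. The second level gives a reaction energy of -33.4 kcal/mol in electronic energy between the separate, relaxed molecules of the two sides at B3LYP-D3(BJ)/def2-TZVP//B3LYP-D3(BJ)/def2-SVP in the gas phase. The third level gives a reaction energy of -48.6 kcal/mol in electronic energy between the separate, relaxed molecules of the two sides at ωB97X-D/def2-SVP//B3LYP-D3(BJ)/def2-SVP in the gas phase. The fourth level gives a reaction energy of -44.0 kcal/mol in electronic energy between the separate, relaxed molecules of the two sides at ωB97X-D/6-311+G(d,p)//B3LYP-D3(BJ)/def2-SVP in the gas phase.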